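The forecaster saw no number of the calculation, no energy, no length, no charge. It saw the bonds that change, the level, the medium and the structures of this step: `C[N-:3][N+:4]#[C:9]C(F)(F)F.CCO[C:1](C)=[CH2:8]>>CCO[C@@:1]1(C)[N:3](C)[N:4]=[C:9](C(F)(F)F)[CH2:8]1`

As drawn, from left to right, this step is a 1,3-dipolar cycloaddition of a nitrile imine to an alkene.

Partner A is `C[N-:3][N+:4]#[C:9]C(F)(F)F`, which bears N3, N4 and C9, and partner B is `[CH2:8]=[C:1](C)OCC`, which bears C1 and C8. In partner A, N3 carries a methyl group, N4 stands between N3 and C9, and C9 carries the trifluoromethyl group. In partner B, C1 bears the ethoxy group and a methyl group, and C8 is a methylene end. Two new bonds, C9-C8 and N3-C1, close a five-membered ring. In the product, C8-C1 drops to a single bond, and the ring keeps a double bond between N4 and C9.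

What should happen when the two partners meet? The forecaster reasoned that the trifluoromethyl group would pull electron density out of partner A and lower its accepting orbital. It reasoned that the ethoxy oxygen would push density onto partner B and concentrate it on C8. The forecaster concluded that electrons should flow from partner B into partner A, with C8 attacking C9.

What should the transition state look like? The forecaster reasoned that a one-sided flow would bring C8 and C9 close together. It expected N3 to stay further from C1. C1 should build up positive character, and the oxygen should stabilise it. The forecaster inferred a figure for the barrier from the match of the two partners, counted from their complex. The forecaster concluded that this barrier and these long forming bonds should put the transition state early along the path.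

Where do the atoms stand at the saddle point? The optimised structure has a single imaginary frequency of 274i cm-1. The bond to C8 appears with C9-C8 at 2.25 Å at the transition state. The forecast of 2.20 Å for C9-C8 was 0.05 Å too short, which counts as a hit. The bond to C1 stands with N3-C1 at 2.93 Å. The forecast of 2.60 Å for N3-C1 was 0.33 Å too short. The finished ring has C9-C8 at 1.50 Å at the product end of the path and N3-C1 at 1.48 Å.

Charges are IAO charges and bond orders are Wiberg bond orders in the IAO basis, at B3LYP-D3(BJ)/def2-SVP. On that measure, what has happened to the bonds at the saddle point? C9-C8 has covered 26% of the way to its product bond order at the transition state, and N3-C1 has covered 8% of the way to its product bond order. On average the two forming bonds stand at 17% of their change in bond order. The blind forecast that the transition state would be early holds: this is an early transition state.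

The bonds already present in the partners come next, with C9-N4 with a bond order of 1.89 at the transition state, C8-C1 with a bond order of 1.57 and N3-N4 with a bond order of 1.56.

In what order do the two new bonds appear? Along the path C9-C8 changes before N3-C1. Along the path the bonds change in one stage. The motion at the saddle point tells the same thing in its own terms: of the stretching of the two forming bonds in the imaginary mode, C9-C8 makes up 88%.

Which way has charge moved between the partners at this point? Partner B has given up 0.18 e of charge at the transition state, and partner A has taken up 0.18 e of charge at the transition state.

Which pair of frontier orbitals faces each other across the narrower gap? Partner B brings the HOMO of partner B at -6.1 eV at B3LYP-D3(BJ)/def2-SVP, and partner A brings the LUMO of partner A at -1.4 eV at B3LYP-D3(BJ)/def2-SVP. The gap from the HOMO of partner A to the LUMO of partner B at B3LYP-D3(BJ)/def2-SVP, 8.0 eV, is larger than the gap from the HOMO of partner B to the LUMO of partner A at B3LYP-D3(BJ)/def2-SVP, 4.6 eV.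

What does the saddle point cost? For this question, energies are given in electronic energy at ωB97M-V/def2-TZVP//B3LYP-D3(BJ)/def2-SVP in the gas phase and a barrier is counted from the complex of the two partners, unless something else is named. The two partners must first change shape, and the electronic distortion energy of partner B at B3LYP-D3(BJ)/def2-SVP in the gas phase, 4.3 kcal/mol, is smaller than that of partner A, 11.5 kcal/mol. The contact between them brings an electronic interaction energy of -14.2 kcal/mol between the two distorted partners at the transition state at B3LYP-D3(BJ)/def2-SVP in the gas phase.

Across the step as a whole, the calculation has a reaction energy of -71.9 kcal/mol between the minima at the two ends of the path, in electronic energy at ωB97M-V/def2-TZVP//B3LYP-D3(BJ)/def2-SVP in the gas phase.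

That leaves the height of the saddle point itself. The calculation gives a barrier of 10.0 kcal/mol above the complex of the two partners, in electronic energy at ωB97M-V/def2-TZVP//B3LYP-D3(BJ)/def2-SVP in the gas phase. The blind forecast of 9.5 kcal/mol for the barrier in electronic energy above the complex of the two partners at ωB97M-V/def2-TZVP//B3LYP-D3(BJ)/def2-SVP in the gas phase was 0.5 kcal/mol too low, which counts as a hit.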